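Start with what is drawn. One molecule is a five-membered ring with one oxygen and four carbons, and the other is an alkene with a free methylene end. To name them, partner A is `Br[c:4]1[cH:1][cH:7]o[cH:8]1`, which bears C1, C4, C7 and C8, and partner B is `[CH2:5]=[C:6](C)[N+](=O)[O-]`, which bears C5 and C6. In partner A, C7 and C8 are the two carbons next to the ring oxygen. C8 is joined to C4, which carries the bromine, while C7 is joined to C1, which carries only hydrogen. In partner B, C5 is the methylene carbon, and C6 carries both the methyl group and the nitro group. To reach the product `C[C@@:6]1([N+](=O)[O-])[CH2:5][C@@H:7]2[CH:1]=[C:4](Br)[C@H:8]1O2`, C7-C5 forms and C8-C6 forms, and the ring oxygen ends up as a bridge between C7 and C8. C5-C6 drops to a single bond. The reacting atoms make a ring of six at the transition state, and the approach studied is endo.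

The forecaster reasoned that the nitro group would polarise the alkene and leave the methylene carbon keen to bond. It thought the carbon bearing methyl and nitro would be shielded, so that its bond should trail and stay long. For the barrier, the forecaster reasoned that opening up the ring's stabilised pi system should cost energy, and it expected the bromine to make the ring slightly poorer at giving electrons. It also expected a further penalty for bringing two free molecules into one.

Now the geometry of the saddle point. In the optimised structure, C7-C5 at the transition state, 1.93 Å, is shorter than C8-C6, 2.43 Å. The blind forecast of 2.12 Å for C7-C5 at the transition state was 0.19 Å too long. For the other contact, the forecast of 2.68 Å for C8-C6 was 0.25 Å too long. How far has each bond come? A word on definitions: bond orders are Wiberg bond orders in the IAO basis and charges are IAO charges, at B3LYP-D3(BJ)/def2-SVP. By that count, C7-C5 has covered 56% of the way to its product bond order at the transition state, and C8-C6 has covered 28% of the way to its product bond order. On the question of which is further along, the blind forecast that C7-C5 would be further along than C8-C6 at the transition state holds: C7-C5 is further along than C8-C6 at the transition state. Which partner gives electrons? The calculation finds that partner A has given up 0.20 e of charge at the transition state.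

Next, how high is the climb? The convention is this: unless something else is named, an energy here is a free energy (harmonic, 1 atm) at ωB97M-V/def2-TZVP on geometries from B3LYP-D3(BJ)/def2-SVP in the gas phase, and a barrier is counted from the separated molecules. The calculation gives a 33.0 kcal/mol barrier in free energy (harmonic, 1 atm) above the separated molecules at ωB97M-V/def2-TZVP//B3LYP-D3(BJ)/def2-SVP in the gas phase. Against that figure, the blind forecast of 29.0 kcal/mol for the barrier in free energy (harmonic, 1 atm) above the separated molecules at ωB97M-V/def2-TZVP//B3LYP-D3(BJ)/def2-SVP in the gas phase was 4.0 kcal/mol too low. As for where the step ends, the two sides are separated by a 0.7 kcal/mol reaction energy in free energy (harmonic, 1 atm) between the separate, relaxed molecules of the two sides at ωB97M-V/def2-TZVP//B3LYP-D3(BJ)/def2-SVP in the gas phase.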